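In `C[C@@H:9]1[O:4][C:5](=O)[CH2:1][CH:6]=[C:2]1c1cccc(C#N)c1>>C/[CH:9]=[C:2](/c1cccc(C#N)c1)[CH:6]=[CH2:1].O=[C:5]=[O:4]` two bonds have to break, C1-C5 and C9-O4, and no bond joins atoms that stand apart in the reactant. What gets made is extra bond order between neighbours that are bonded already: C1-C6 rises to a double bond, C2-C9 rises to a double bond, and O4-C5 rises to a double bond. C6-C2 drops to a single bond. Put those changes on the drawing and every one of the six ring bonds is touched.

Walk round the ring of `C[C@@H:9]1[O:4][C:5](=O)[CH2:1][CH:6]=[C:2]1c1cccc(C#N)c1`, and the atoms come in the order C9, O4, C5, C1, C6, C2, and then back to C9. It is a cyclic ester: C5 is the carbonyl carbon and O4 is the ring oxygen. C1 is a methylene group that links the carbonyl carbon to the ring alkene, C6-C2. C2 carries a phenyl ring with a cyano group in the meta position, and C9 carries a methyl group and one hydrogen. C9 is the one stereocentre of the reactant; in the diene it is a double-bond carbon with no stereocentre left.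

Now follow the atoms. C5, O4 and the carbonyl oxygen leave as carbon dioxide, `O=C=O`. The four remaining ring carbons stay linked in the order C1, C6, C2, C9 and make up the diene `[CH2:1]=[CH:6]/[C:2](=[CH:9]\C)c1cccc(C#N)c1`, with a terminal methylene at C1 and the methyl group on C9. The aryl group stays on C2.

Energies are electronic, at B3LYP-D3(BJ)/def2-SVP; the barrier is counted from the minimum at the reactant end of the path; each number in a solvent rests on single points at the gas-phase geometries and is set against the gas phase; 0.5 kcal/mol or less counts as about the same. For this ring opening the calculation finds a barrier of 44.5 kcal/mol in the gas phase. With the conductor-like model, acetonitrile lowers the barrier by 1.5 kcal/mol; toluene lowers it by 0.7 kcal/mol. The carbonyl oxygen on C5 takes no part in the bonds that break, and it ends up as the second oxygen of the carbon dioxide. With SMD, acetonitrile lowers the barrier by 1.2 kcal/mol; toluene lowers it by 0.5 kcal/mol: the second counts as about the same as in the gas phase. For each solvent the two continuum models, the conductor-like one and SMD, give barriers within 0.5 kcal/mol of each other. The cyano group and the aromatic ring stand outside the six-membered ring as drawn, and neither has a bond that changes in this step. The charges are IAO charges. The labelled atoms are C1, C2, O4, C5, C6 and C9, the atoms of the drawn ring; at them C1-C5 and C9-O4 break, C1-C6, C2-C9 and O4-C5 rise to double bonds, and C6-C2 drops to a single bond. Signs aside, the labelled atoms bear about as much charge at the transition state as at the reactant end of the path. In every 100 steps computed alike whose labelled atoms bear about as much charge, signs aside, at the transition state, acetonitrile in the conductor-like model lowers the barrier in 46, raises it in 18 and leaves it about the same in 36: this step belongs to the 46 with the lower barrier; in SMD acetonitrile lowers this step's barrier.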